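How high is the barrier of this step, and does it have just one number?

Look at what sits on the reacting atoms: `C[C:3](C)=[CH:9]F.CC(C)[C:8](=[O:10])[O:5][OH:6]>>C[C:3]1(C)[C@@H:9](F)[O:6]1.CC(C)[C:8]([OH:10])=[O:5]`. In the alkene, C3 carries two methyl groups and C9 carries a fluorine and a hydrogen. In the other molecule, C8 bears an isopropyl group and is joined to O10 and O5, while O5 is joined to O6, which carries H6. Three bonds form: C3-O6, C9-O6 and H6-O10. Two break: O6-H6 and O6-O5. C3-C9 drops to a single bond, C8-O10 drops to a single bond, and O5-C8 rises to a double bond.

The step drawn here, read from left to right, is an epoxidation of an alkene by a peracid (the Prilezhaev reaction).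

The forecaster reasoned that the two methyl groups on C3 would make the alkene a good nucleophile toward the electrophilic oxygen. The fluorine on C9 should partly offset that effect by pulling electron density through the bonds. The isopropyl group on C8 should add a little to the barrier by making the peracid slightly less electrophilic. The forecaster judged that the barrier would lie somewhat above that of a plain trisubstituted alkene because of the fluorine. For the energy of the whole step, the forecaster reasoned that replacing the oxygen-oxygen bond and the alkene pi bond with two carbon-oxygen bonds would release energy. The stable carboxylic acid product should add to that.

Now we need a convention for the count. The setting, unless another is named: electronic energy, ωB97M-V/def2-TZVP//B3LYP-D3(BJ)/def2-SVP, the gas phase, with a barrier measured from the separated molecules. The calculation finds a barrier that comes to 22.6 kcal/mol above the separated molecules, in electronic energy at ωB97M-V/def2-TZVP//B3LYP-D3(BJ)/def2-SVP in the gas phase. Concerning the climb, the blind forecast of 16.0 kcal/mol for the barrier in electronic energy above the separated molecules at ωB97M-V/def2-TZVP//B3LYP-D3(BJ)/def2-SVP in the gas phase was 6.6 kcal/mol too low.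

Does that number depend on the starting point? That same saddle point carries a barrier that comes to 27.2 kcal/mol above the complex of the two partners, in electronic energy at ωB97M-V/def2-TZVP//B3LYP-D3(BJ)/def2-SVP in the gas phase. The distance between the two zeros can also be read with the method used for the geometry. Counted from the complex of the two partners the barrier in electronic energy at B3LYP-D3(BJ)/def2-SVP in the gas phase is 6.8 kcal/mol higher than counted from the separated molecules. One caution: in a basis of this size each partner borrows the other's basis functions once the two are close, which lowers the complex and the transition state by a few kcal/mol against the separated molecules (basis-set superposition).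

Next, hold the structures fixed and change only the method. Keeping the structures of the saddle point and of the minima on both sides as B3LYP-D3(BJ)/def2-SVP gave them, the barrier in electronic energy above the separated molecules in the gas phase is 10.1 kcal/mol at B3LYP-D3(BJ)/def2-SVP, 24.5 kcal/mol at M06-2X/6-311+G(d,p), 13.7 kcal/mol at PBE0-D3(BJ)/def2-SVP, 20.0 kcal/mol at ωB97X-D/6-311+G(d,p) and 22.6 kcal/mol at ωB97M-V/def2-TZVP. Read against that starting method, in electronic energy in the gas phase, the change from B3LYP-D3(BJ)/def2-SVP to PBE0-D3(BJ)/def2-SVP//B3LYP-D3(BJ)/def2-SVP raises the barrier, counted from the separated molecules, by 3.6 kcal/mol. In the same way, in electronic energy in the gas phase, the change from B3LYP-D3(BJ)/def2-SVP to ωB97X-D/6-311+G(d,p)//B3LYP-D3(BJ)/def2-SVP raises the barrier, counted from the separated molecules, by 9.9 kcal/mol. Likewise, in electronic energy in the gas phase, the change from B3LYP-D3(BJ)/def2-SVP to M06-2X/6-311+G(d,p)//B3LYP-D3(BJ)/def2-SVP raises the barrier, counted from the separated molecules, by 14.4 kcal/mol.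

What about a surrounding medium? With acetonitrile, the barrier, counted from the separated molecules, falls by 2.4 kcal/mol on the way from the gas phase into a conductor-like polarizable continuum model of acetonitrile, at B3LYP-D3(BJ)/def2-SVP, in electronic energy. Keeping acetonitrile and changing the model, the barrier, counted from the separated molecules, falls by 1.4 kcal/mol on the way from the gas phase into the SMD (solvation model based on density) continuum model of acetonitrile, at B3LYP-D3(BJ)/def2-SVP, in electronic energy. Turning to toluene, the barrier, counted from the separated molecules, falls by 1.1 kcal/mol on the way from the gas phase into a conductor-like polarizable continuum model of toluene, at B3LYP-D3(BJ)/def2-SVP, in electronic energy. In the second toluene model, the barrier, counted from the separated molecules, moves by 0.3 kcal/mol on the way from the gas phase into the SMD (solvation model based on density) continuum model of toluene, at B3LYP-D3(BJ)/def2-SVP, in electronic energy: the two values count as about the same.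

Last, where does the step lead? The path ends with a -60.7 kcal/mol reaction energy between the minima at the two ends of the path, in electronic energy at ωB97M-V/def2-TZVP//B3LYP-D3(BJ)/def2-SVP in the gas phase. The geometry's own method returns a -60.8 kcal/mol reaction energy between the minima at the two ends of the path, in electronic energy at B3LYP-D3(BJ)/def2-SVP in the gas phase. The separated molecules give a -57.0 kcal/mol reaction energy between the separate, relaxed molecules of the two sides, in electronic energy at ωB97M-V/def2-TZVP//B3LYP-D3(BJ)/def2-SVP in the gas phase. The blind forecast of -57.0 kcal/mol for the reaction energy in electronic energy between the separate, relaxed molecules of the two sides at ωB97M-V/def2-TZVP//B3LYP-D3(BJ)/def2-SVP in the gas phase was exactly right, which counts as a hit.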